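The part that moves here is an amide: a carbonyl carbon turning on the nitrogen beside it, with an aromatic ring on that nitrogen. In `N#Cc1ccc(Cn2cncc2[CH2:3][N:5]([C:1](=[O:2])[c:6]2cccc(F)c2)[c:4]2ccc(N3CCN(C(=O)c4ccc(Cl)s4)CC3)cc2)cc1`, case A, that bond is C1-N5. C1 carries O2 and, through C6, a fluorinated benzene ring, while N5 carries the methylene carbon C3, which leads to an imidazole, and the benzene ring at C4. In `C[C:12]([N:7]([CH2:9]COc1ccc(C[C@@H]2SC(=O)[NH:8]C2=O)cc1)[c:11]1ncccn1)=[O:10]`, case B, the bond is C12-N7. C12 carries O10 and a methyl group, while N7 carries the methylene carbon C9 of an ethoxy chain and the pyrimidine ring at C11.

In each the step is a rotation about the bond from carbon to nitrogen of an N-aryl amide. Both nitrogens are fully substituted, each with an aromatic carbon and a methylene carbon. The differences lie around them: the carbonyl of case A bears an aromatic ring where case B bears a methyl group, and the ring on N7 has nitrogens flanking C11 where the ring on N5 is all carbon. The energies and structures were produced by the neural network potential OrbMol v2. Case B also holds H8, on the nitrogen of the sulfur ring at the far end of its chain.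

The zero is the starting form, in gas-phase electronic energy. Take the first amide: the turn passes through a saddle point 15.8 kcal/mol above the start for case A. One starting conformer of each molecule was followed. The side of O2 of case A is held by C3 at the start and by C4 at the end. C1-C6 of case A turns as well on the way. C1-N5 of case A reads 1.44 Å at the saddle point, against 1.38 Å at the start and 1.38 Å at the end. The second minimum of case A sits 3.4 kcal/mol above the first. OrbMol v2 approximates ωB97M-V/def2-TZVPD.

Turning the acetyl group takes a barrier of 9.6 kcal/mol for case B. The side of O10 of case B is held by C11 at the start and by C9 at the end. A single saddle point was found in each molecule, and more may exist. C12-N7 of case B goes from 1.40 Å at the start to 1.45 Å at the saddle point and to 1.41 Å at the end. The distance H8···O10 of case B reads 2.8 Å in the transition structure, against 2.1 Å at the start and 4.3 Å at the end. The end of case B lies at 0.6 kcal/mol against the start, which counts as level.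

From case B to case A the barrier goes up by 6.2 kcal/mol. Keep both drawings in view here: the carbonyl carbons carry different groups, and the nitrogens carry different rings. These are different molecules, so a gap in barrier need not come from the axis alone.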